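Which bonds change when these two molecules meet, and how high is the barrier?

Begin with the drawing: `[CH:9]#[N+:4][NH-:7].c1coc([C:8]#[N:2])n1>>c1coc(-[c:8]2[nH:7][n:4][cH:9][n:2]2)n1`. As drawn, from left to right, this step is a 1,3-dipolar cycloaddition of a nitrile imine to a nitrile.

The molecule on the left is a chain of three atoms. C9 at one end carries one hydrogen, N4 in the middle carries the formal positive charge, and N7 at the other end carries one hydrogen and the formal negative charge. Neither end bears any group beyond that hydrogen. The molecule beside it is an oxazole with a cyano group on the ring carbon between its oxygen and its nitrogen. C8 is the cyano carbon, joined to that ring carbon, and N2 is the cyano nitrogen, a bare end atom.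

Two bonds form: C9-N2 joins the carbon end of the chain to the cyano nitrogen, and N7-C8 joins the nitrogen end of the chain to the cyano carbon. C9-N4 and N2-C8, each drawn triple in the reactants, stand as ring bonds in the product. That product has one new ring, made of C8, N7, N4, C9 and N2. In it C8 bears the oxazole, N7 and C9 each bear a hydrogen, and the formal charges are gone.

The two barriers are taken from the separated molecules; one level serves throughout, B3LYP-D3(BJ)/def2-SVP in the gas phase, for geometries and harmonic frequencies too; in this class two molecules meet at the saddle point. The zero-point energy is the vibrational energy left at absolute zero; the saddle point's share less the starting point's is added to the electronic barrier. A correction of +1.2 kcal/mol leads from this step's barrier of 4.2 kcal/mol in electronic energy to 5.4 kcal/mol with zero-point energy. 39 of this class's steps give a median correction of +0.8 kcal/mol; their middle four fifths span +0.5 kcal/mol to +1.3 kcal/mol; the step told here lies inside that range. The rule to carry over: electronic barrier plus 0.8 kcal/mol gives the barrier with zero-point energy, within 0.5 kcal/mol for at least four in five counted steps. Here: 5.0 kcal/mol by the sum, 5.4 kcal/mol by the calculation: 0.4 kcal/mol apart, inside the margin.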